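How far along its path does the saddle point of this step lie, and where does that place it among the steps of its class?

At the reactant end of the path, before any bond has started to change, two molecules stand intact. The reaction as drawn is `O=[C:3]=[CH:7]Br.Fc1ccc([CH:8]=[O:5])cc1>>O=[C:3]1[C@@H:7](Br)[C@@H:8](c2ccc(F)cc2)[O:5]1`. As drawn, from left to right, this step is a [2+2] cycloaddition of a ketene with a carbonyl compound to a beta-lactone.

The ketene, `O=[C:3]=[CH:7]Br`, is bromoketene. Its backbone is a row of three atoms: an unlabelled terminal oxygen, the central carbon C3 and the end carbon C7. C3 carries a double bond to each of its two neighbours and bears no further group. C7 bears a bromine atom and one hydrogen. The carbonyl compound, `Fc1ccc([CH:8]=[O:5])cc1`, is para-fluorobenzaldehyde. Its aldehyde carbon C8 is double-bonded to O5 and bears one hydrogen and a benzene ring. The fluorine atom sits on that ring, para to the ring carbon joined to C8, and stands on no reacting atom.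

Two bonds form in this step. C7-C8 forms between the bromine-bearing carbon of the ketene and the aldehyde carbon. C3-O5 forms between the central carbon of the ketene and the aldehyde oxygen. The drawn structures show no bond breaking outright. C7-C3 drops to a single bond, and C8-O5 drops to a single bond. C3 keeps its double bond to the unlabelled oxygen, which stands in the product as the carbonyl group of the lactone.

The product is `O=[C:3]1[C@@H:7](Br)[C@@H:8](c2ccc(F)cc2)[O:5]1`. Its drawn ring has four members, three of them carbon and one oxygen. Round that ring the atoms run C3, C7, C8, O5 and back to C3. In the product C3 is the carbonyl carbon, bonded to C7 and O5. C7 bears the bromine atom and one hydrogen and stands next to the carbonyl carbon. C8 bears the para-fluorophenyl group and one hydrogen and stands next to O5. O5 has its two ring bonds alone. C7 and C8 are both drawn as stereocentres, each with its configuration given in the structure.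

How far a bond has come means the share that it has made of its change in Wiberg bond order between the path's two ends; energies are electronic, at B3LYP-D3(BJ)/def2-SVP, in the gas phase, counted from the complex of the two partners. 21.0 kcal/mol up to the saddle point, -23.5 kcal/mol from end to end of the path. The saddle point has C7-C8 at 2.48 Å (bond order 0.21) and C3-O5 at 1.67 Å (bond order 0.53). 36%: so far, on the mean, the two forming bonds have come at the saddle point; over 342 steps of the class, computed alike, the median is 34%, and the middle eight tenths run from 29% to 41%: this step lies inside that span. Up to a reaction energy of -30.7 kcal/mol, their median, these steps make up the more downhill half, with saddle points at a median of 32%; the other half at 36%: 4 points apart, the more downhill half the less far along, but step by step the tie is weak (a correlation of +0.33 between reaction energy and progress; under +0.50): in this class the two halves do not part clearly; this step is of the less downhill half. Three classes, computed alike and ordered by their median reaction energies, each with that median and, behind it, the median of how far the bonds have come at its saddle points: a 1,3-dipolar cycloaddition of an azomethine imine to an alkyne, 57 steps: -58.7 kcal/mol, 24%; this step's class, 342 steps: -30.7 kcal/mol, 34%; a loss of carbon monoxide from a furan-2,3-dione to an alpha-oxoketene, 158 steps: +18.8 kcal/mol, 69%. In this step's class the bonds have come within 7 points of the class's median in eight of ten or more of the steps: so much to allow for on a next step of the class.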